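`C[C:2]([CH:6]=[CH2:8])=[CH2:7].CN(C)C(=O)[CH:4]=[CH2:5]`

Change only the group on C2 of the diene and keep the amide partner the same: which quantity moves along with the barrier?

All five members run one reaction, drawn here for the methyl member: `C[C:2]([CH:6]=[CH2:8])=[CH2:7].CN(C)C(=O)[CH:4]=[CH2:5]>>CN(C)C(=O)[C@@H:4]1[CH2:8][CH:6]=[C:2](C)[CH2:7][CH2:5]1`. The diene `[CH2:8]=[CH:6][C:2](=[CH2:7])C` meets `[CH2:5]=[CH:4]C(=O)N(C)C`. Two bonds form, C8-C4 and C7-C5, and they close the six-membered ring of `C[C:2]1=[CH:6][CH2:8][C@@H:4](C(=O)N(C)C)[CH2:5][CH2:7]1`. In the same step, C8-C6 drops to a single bond, C2-C7 drops to a single bond, C4-C5 drops to a single bond, and C6-C2 rises to a double bond. The amide partner stays the same throughout: the dimethylamide group stands on C4, and C5 is a bare methylene end.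

The change sits on the diene. The varied group stands on C2, one of the two inner carbons, and neither new bond forms at that carbon. C7 is bonded directly to C2, and C8 is reached through C6. Besides the methyl diene, the series holds `[CH2:8]=[CH:6][C:2](=[CH2:7])Cl` for the chloro member, `[CH2:8]=[CH:6][C:2](=[CH2:7])OC` for the methoxy member, `[CH2:8]=[CH:6][C:2](=[CH2:7])C(F)(F)F` for the trifluoromethyl member and `[CH2:8]=[CH:6][C:2](=[CH2:7])F` for the fluoro member. Sorted by the atom joined to C2, they make three groups: carbon in the methyl and trifluoromethyl members, oxygen in the methoxy member, and a halogen in the chloro and fluoro members.

How high is the climb for each? Unless something else is named, an energy here is an electronic energy at ωB97M-V/def2-TZVP on geometries from B3LYP-D3(BJ)/def2-SVP in the gas phase, and a barrier is counted from the separated molecules. The members are compared by their exo transition states, and the endo ones are left out. The barrier in electronic energy above the separated molecules at ωB97M-V/def2-TZVP//B3LYP-D3(BJ)/def2-SVP in the gas phase for the chloro member, 15.4 kcal/mol, is lower than that for the methyl member, 17.1 kcal/mol. The fluoro and trifluoromethyl members come next, side by side: the barrier in electronic energy above the separated molecules at ωB97M-V/def2-TZVP//B3LYP-D3(BJ)/def2-SVP in the gas phase for the fluoro member, 16.7 kcal/mol, is higher than that for the trifluoromethyl member, 13.6 kcal/mol. The oxygen case comes in with a barrier of 17.8 kcal/mol in electronic energy above the separated molecules at ωB97M-V/def2-TZVP//B3LYP-D3(BJ)/def2-SVP in the gas phase for the methoxy member. Between them, the five cover a range of 4.2 kcal/mol between the lowest and the highest value of the barrier in electronic energy above the separated molecules at ωB97M-V/def2-TZVP//B3LYP-D3(BJ)/def2-SVP in the gas phase in the series.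

Which other quantity changes from member to member? Start with the reaction energy of the ring closure. In rising order of the reaction energy in electronic energy between the separate, relaxed molecules of the two sides at ωB97M-V/def2-TZVP//B3LYP-D3(BJ)/def2-SVP in the gas phase: the trifluoromethyl member, -51.5 kcal/mol; the chloro member, -49.1 kcal/mol; the fluoro member, -47.9 kcal/mol, and the methoxy member, -47.8 kcal/mol, and the methyl member, -47.6 kcal/mol, about the same. Does the reaction energy go along with the barrier here? Among the five members, in every pair that differs in both, the lower barrier in electronic energy above the separated molecules at ωB97M-V/def2-TZVP//B3LYP-D3(BJ)/def2-SVP in the gas phase goes with the lower reaction energy between the separate, relaxed molecules of the two sides; in one further pair the barrier differs though the reaction energy does not.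

Turn now to the two new bonds, C8-C4 and C7-C5. Charges are IAO charges and bond orders are Wiberg bond orders in the IAO basis, at B3LYP-D3(BJ)/def2-SVP. How far have they come at the saddle point? The transition state is early in all five members. In the calculation, the two forming bonds have made 37% of their change in bond order on average at the transition state of the methoxy member, and the two forming bonds have made 35% of their change in bond order on average at the transition state of the trifluoromethyl member. How evenly do the two change? In rising order of the synchronicity at the transition state: the methoxy member, 0.67; the chloro member, 0.74, and the fluoro member, 0.75, and the methyl member, 0.75, and the trifluoromethyl member, 0.77, about the same. Which one has come further in the methoxy member? At the transition state of the methoxy member, C7-C5 is further along than C8-C4.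

One quantity remains, the charge on C7, the reacting end joined directly to the carbon that bears the varied group. The first three members carry a charge of -0.25 e on C7 at the transition state of the methyl member, a charge of -0.26 e on C7 at the transition state of the chloro member and a charge of -0.31 e on C7 at the transition state of the methoxy member. The other two carry a charge of -0.23 e on C7 at the transition state of the trifluoromethyl member and a charge of -0.29 e on C7 at the transition state of the fluoro member. Does the charge on C7 go along with the barrier here? Among the five members, in every pair that differs in both, the lower barrier in electronic energy above the separated molecules at ωB97M-V/def2-TZVP//B3LYP-D3(BJ)/def2-SVP in the gas phase goes with the less negative charge on C7 at the transition state; in three further pairs the barrier differs though that charge does not.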